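Good morning, everyone. Let us begin at the reactant end of the path, with the molecule as it is drawn: `CC(C)C[C:8]1=[C:4](Cl)[CH2:7][S:2](=O)(=O)[CH2:6]1`. Count the ring with me and you get five atoms: one sulfur and four carbons. The sulfur carries two oxygens, each by a double bond. Now give the ring atoms their names. S2 sits between two methylene carbons, C6 and C7. C7 is bonded to C4, and C4 bears the chlorine. C6 is bonded to C8, and C8 bears the isobutyl group. C4 and C8 are joined by the one double bond of the ring, so the chlorine and the isobutyl group stand on neighbouring carbons.

What does the step ask of these atoms? Here it is as drawn, with the reacting atoms labelled: `CC(C)C[C:8]1=[C:4](Cl)[CH2:7][S:2](=O)(=O)[CH2:6]1>>CC(C)C[C:8]([C:4](Cl)=[CH2:7])=[CH2:6].O=[S:2]=O`. As drawn, from left to right, this step is a cheletropic loss of sulfur dioxide from a 3-sulfolene to a diene. Read the two sides against each other, atom by atom. On the right the ring is gone: you have an open carbon chain, `[CH2:7]=[C:4](Cl)[C:8](=[CH2:6])CC(C)C`, and beside it `O=[S:2]=O`. What has to happen to the bonds? C7-S2 breaks. C6-S2 breaks. Those are the only two bonds lost. C7-C4 rises to a double bond. C8-C6 rises to a double bond. C4-C8 drops to a single bond. So the four carbons C7, C4, C8 and C6 end as a chain with a double bond at each end, and the chlorine and the isobutyl group stay on C4 and C8.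

That leaves three things open, and you can keep them in mind as we go. Where on the path does the transition state lie? Do C7-S2 and C6-S2 change together, or one after the other? And how high is the climb?

For the walk along the path, unless something else is named, an energy here is an electronic energy at B3LYP-D3(BJ)/def2-SVP in the gas phase, and a barrier is counted from the minimum at the reactant end of the path. Likewise, bond orders are Wiberg bond orders in the IAO basis. Keep your eyes on the two bonds to sulfur and read off where they stand. 2% into the stretch of the path in which the bonds change, the electronic energy at B3LYP-D3(BJ)/def2-SVP in the gas phase stands at 6.5 kcal/mol above the minimum at the reactant end of the path; C7-S2 is 1.87 Å long (bond order 0.70), C6-S2 is 1.88 Å long (0.70).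

Now walk on to the saddle point. Where is it? The transition state comes at 50% of the stretch of the path in which the bonds change, and judged by how far the bond changes have come, the transition state is central. What about the two bonds to sulfur, which way do they go? C7-S2 is half changed at 50% of the stretch of the path in which the bonds change, and C6-S2 is half changed at 44% of that stretch. Along the path the bonds change in one stage.

And the height of the saddle point? For this step the calculation finds a barrier of 20.9 kcal/mol in electronic energy above the minimum at the reactant end of the path at B3LYP-D3(BJ)/def2-SVP in the gas phase. Beside it stands a barrier of 34.9 kcal/mol in electronic energy above the minimum at the reactant end of the path at ωB97M-V/def2-TZVP//B3LYP-D3(BJ)/def2-SVP in the gas phase. Now look once more at the two bonds to sulfur, at the saddle point itself. 50% into the stretch of the path in which the bonds change, the electronic energy at B3LYP-D3(BJ)/def2-SVP in the gas phase stands at 20.9 kcal/mol above the minimum at the reactant end of the path; C7-S2 is 2.23 Å long (bond order 0.39), C6-S2 is 2.40 Å long (0.31). At 50% of that stretch the path is not yet at its end: the energy there lies 18.0 kcal/mol above the minimum at the product end of the path. Then comes a reaction energy in electronic energy between the minima at the two ends of the path at B3LYP-D3(BJ)/def2-SVP in the gas phase that comes to 2.9 kcal/mol. A basis as small as def2-SVP describes oxidised sulfur poorly. With the geometries unchanged, a better level, ωB97M-V/def2-TZVP, gives this step a reaction energy of +14.9 kcal/mol.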